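How high is the barrier of the step below, and how far does that number differ from one level of theory to another?

The answer starts from the structures. One reactant is `[CH2:7]=[N+:6]=[N-:5]`. Its C7 carries two hydrogens and is bonded to N6; N6 bears the positive formal charge, and N5, at the end of the chain, bears the negative one. The other reactant is `c1csc([C:3]#[CH:4])c1`. Here C3 carries a thiophene ring, attached through the ring carbon next to sulfur, and C4 carries a single hydrogen. The product as drawn is `c1csc([C:3]2=[CH:4][N:5]=[N:6][CH2:7]2)c1`. Reading the two sides against each other, C7-C3 forms and N5-C4 forms, so two new bonds join the reactants. C7-N6 drops to a single bond, and C3-C4, drawn triple on the left, is drawn double on the right. The step drawn here, read from left to right, is a 1,3-dipolar cycloaddition of a diazo compound to an alkyne.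

The saddle point and the minima on both sides were optimised at B3LYP-D3(BJ)/def2-SVP, and at the saddle point the reacting atoms form a ring of five atoms. Each of the other levels is a single point on those geometries. The level is B3LYP-D3(BJ)/def2-SVP in the gas phase, the energies are given in electronic energy and a barrier is counted from the separated molecules, unless something else is named. Two questions stand open. What does each of the four other levels do to the barrier, and in which direction? And what barrier does each level give?

Take the change of basis set first: set against B3LYP-D3(BJ)/def2-SVP, B3LYP-D3(BJ)/def2-TZVP//B3LYP-D3(BJ)/def2-SVP raises the barrier, counted from the separated molecules, by 2.6 kcal/mol; both barriers are in electronic energy in the gas phase. A change of functional alone comes next: set against B3LYP-D3(BJ)/def2-SVP, PBE0-D3(BJ)/def2-SVP//B3LYP-D3(BJ)/def2-SVP lowers the barrier, counted from the separated molecules, by 1.1 kcal/mol; both barriers are in electronic energy in the gas phase. Two levels remain, and each differs in both functional and basis set. For the first of them, set against B3LYP-D3(BJ)/def2-SVP, M06-2X/6-31G(d)//B3LYP-D3(BJ)/def2-SVP raises the barrier, counted from the separated molecules, by 1.4 kcal/mol; both barriers are in electronic energy in the gas phase. For the second, set against B3LYP-D3(BJ)/def2-SVP, ωB97X-D/6-311+G(d,p)//B3LYP-D3(BJ)/def2-SVP raises the barrier, counted from the separated molecules, by 4.5 kcal/mol; both barriers are in electronic energy in the gas phase.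

Now the barriers themselves, in the same order of levels. The calculation starts from a barrier that comes to 13.4 kcal/mol in electronic energy above the separated molecules at B3LYP-D3(BJ)/def2-SVP in the gas phase. The change of basis set gives a barrier that comes to 16.0 kcal/mol in electronic energy above the separated molecules at B3LYP-D3(BJ)/def2-TZVP//B3LYP-D3(BJ)/def2-SVP in the gas phase. The change of functional alone gives a barrier that comes to 12.3 kcal/mol in electronic energy above the separated molecules at PBE0-D3(BJ)/def2-SVP//B3LYP-D3(BJ)/def2-SVP in the gas phase. The two remaining levels give a barrier that comes to 14.8 kcal/mol in electronic energy above the separated molecules at M06-2X/6-31G(d)//B3LYP-D3(BJ)/def2-SVP in the gas phase and a barrier that comes to 17.9 kcal/mol in electronic energy above the separated molecules at ωB97X-D/6-311+G(d,p)//B3LYP-D3(BJ)/def2-SVP in the gas phase.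

One number remains for each level: the energy between the two ends of the step. The computed values open with a reaction energy of -56.1 kcal/mol in electronic energy between the separate, relaxed molecules of the two sides at B3LYP-D3(BJ)/def2-SVP in the gas phase. Next stand a reaction energy of -51.3 kcal/mol in electronic energy between the separate, relaxed molecules of the two sides at B3LYP-D3(BJ)/def2-TZVP//B3LYP-D3(BJ)/def2-SVP in the gas phase and a reaction energy of -65.1 kcal/mol in electronic energy between the separate, relaxed molecules of the two sides at PBE0-D3(BJ)/def2-SVP//B3LYP-D3(BJ)/def2-SVP in the gas phase. The remaining two are a reaction energy of -61.4 kcal/mol in electronic energy between the separate, relaxed molecules of the two sides at M06-2X/6-31G(d)//B3LYP-D3(BJ)/def2-SVP in the gas phase and a reaction energy of -58.4 kcal/mol in electronic energy between the separate, relaxed molecules of the two sides at ωB97X-D/6-311+G(d,p)//B3LYP-D3(BJ)/def2-SVP in the gas phase.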